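Note to self, start with the groups at the reacting atoms, straight from the drawing: `CC(=O)OC[C:10](=[C:3]=[O:7])[C:8](C)=[O:2].[CH2:1]=[O:9]>>CC(=O)OC[C:10]1=[C:8](C)[O:2][CH2:1][O:9][C:3]1=[O:7]`. As drawn, from left to right, this step is a [4+2] cycloaddition of an alpha-oxoketene with a carbonyl compound to a 1,3-dioxin-4-one. In `CC(=O)OC[C:10](=[C:3]=[O:7])[C:8](C)=[O:2]`, C10 bears an acetoxymethyl group, is double-bonded to C3 and singly bonded to C8. C3 is the ketene carbon, with O7 as its terminal oxygen. C8 is a ketone carbon: it holds a methyl group and is double-bonded to O2. The other molecule, `[CH2:1]=[O:9]`, is formaldehyde. Its carbon C1 bears two hydrogens and is double-bonded to O9. Two bonds form: O2-C1 joins the ketone oxygen to the formaldehyde carbon, and C3-O9 joins the ketene carbon to the formaldehyde oxygen. O2-C8, C10-C3 and C1-O9 each drop to a single bond. C8-C10 rises to a double bond. The product `CC(=O)OC[C:10]1=[C:8](C)[O:2][CH2:1][O:9][C:3]1=[O:7]` has a six-membered ring made of C10, C8, O2, C1, O9 and C3. In it, C1 is a methylene carbon with an oxygen on each side, and C3 is an ester carbon bearing O7 as its carbonyl oxygen. The barriers told here are electronic energies, all at B3LYP-D3(BJ)/def2-SVP; nothing was optimised in a solvent model: the gas-phase geometries are kept, and the energy in such a model is computed on them as they are; each barrier stands above the separated molecules. This step has a barrier of 2.7 kcal/mol in the gas phase and one of 4.3 kcal/mol in a conductor-like polarizable continuum model of toluene: a change of +1.6 kcal/mol. With 86 steps of this class counted, a median shift of +1.4 kcal/mol is found, and a span of +0.6 kcal/mol to +1.8 kcal/mol for eight of ten; this step, itself counted, lies within that span. With a further step of the class in view, add 1.4 kcal/mol to its barrier in the gas phase to estimate the one in the conductor-like model of toluene; the margin that goes with the estimate is 0.8 kcal/mol (so far does the span reach from its median); that margin is on the change of medium alone; more than half of the median shift is margin here (0.8 kcal/mol of 1.4 kcal/mol): the direction carries to a further step, the size much less so. Worked through for this step, 2.7 kcal/mol plus 1.4 kcal/mol equals 4.1 kcal/mol, beside 4.3 kcal/mol computed in the conductor-like model of toluene; the two lie 0.2 kcal/mol apart, inside the margin; with nothing added the gap would be 1.6 kcal/mol.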